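The bonds that have to be made and broken carry the atom labels of the reaction as drawn, `N#CC[CH:8]=[CH2:3].C[C:10](=[O:5])[O:4][OH:6]>>N#CC[C@@H:8]1[CH2:3][O:6]1.C[C:10]([OH:5])=[O:4]`. The step drawn here, read from left to right, is an epoxidation of an alkene by a peracid (the Prilezhaev reaction). The alkene is `[CH2:3]=[CH:8]CC#N`, and its carbon-carbon double bond joins C3 and C8. C3 is a terminal methylene end that bears two hydrogens. C8 bears one hydrogen and a methylene group, and that methylene group carries the cyano group, which therefore stands one carbon away from the double bond. None of the bonds of the cyano group is among those that change. The peracid is `C[C:10](=[O:5])[O:4][OH:6]`. A methyl group sits on C10, C10 is double-bonded to O5 and single-bonded to O4, O4 is joined to O6, and O6 bears H6. The methyl group, like the cyano group, has no bond among those that change. Three bonds form: C3-O6, C8-O6 and H6-O5. Two bonds break: O6-H6 and O6-O4. Alongside these, C3-C8 drops to a single bond, C10-O5 drops to a single bond, and O4-C10 rises to a double bond. O6 is thus the oxygen passed to the alkene, and H6 passes from O6 to O5. The product from the alkene, `N#CC[C@@H:8]1[CH2:3][O:6]1`, holds a new three-membered ring of C3, C8 and O6, and C8 is drawn there as a stereocentre of one configuration. The other product, `C[C:10](=[O:4])[OH:5]`, is acetic acid, in which O5 now bears the former H6 and O4 is the carbonyl oxygen. On geometries from B3LYP-D3(BJ)/def2-SVP throughout: electronic energies in the gas phase, with barriers from the separated molecules. 15.6 kcal/mol at B3LYP-D3(BJ)/def2-SVP, 16.9 kcal/mol at B3LYP-D3(BJ)/def2-TZVP: this step's barrier moves by +1.3 kcal/mol between the two. Eight of ten of the 149 steps of its class computed alike show a move between +0.8 kcal/mol and +3.1 kcal/mol, with a median of +1.9 kcal/mol: this step lies inside that span. For a next step of this class computed alike: add the class's median to the barrier at B3LYP-D3(BJ)/def2-SVP and allow for 1.2 kcal/mol: so near the sum came to the barrier at B3LYP-D3(BJ)/def2-TZVP in eight of ten or more of these steps. On this step itself 15.6 kcal/mol with the median added gives 17.5 kcal/mol, 0.6 kcal/mol from the 16.9 kcal/mol at B3LYP-D3(BJ)/def2-TZVP: within that allowance.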